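Every bond stays in place here: start and end carry the same atoms joined in the same order, and only the arrangement about the moving part changes. You have `[NH:1]([C:4](=[O:6])/[C:2](=[N:5]/NC(=O)c1ccc(cc1)-n1cccc1)[CH3:8])[c:3]1c(cccc1)F`, case A, and `c1[c:9]([NH:14][C:12]([C@]2([O:11]c3c(c(C)c(c(c3CC2)C)O)C)C)=[O:13])c(cc2C(C)(CCC(C)(C)c12)C)C`, case B. In each the step is a rotation about the bond from carbon to nitrogen in an N-aryl amide. The axis is C4-N1 in case A and C12-N14 in case B, and in both the carbonyl carbon holds an oxygen and a nitrogen, while that nitrogen holds a hydrogen and an aromatic ring. The source of both geometries and energies is OrbMol v2, which is a neural network potential. What differs at the moving part? In case A, C4 is bonded to C2, which holds the methyl C8 and a double bond to N5, and the ring at C3 carries fluorine beside the point of attachment. In case B, C12 is bonded to a ring carbon holding O11 and a methyl, and the ring at C9 carries a methyl beside the point of attachment and a fused saturated ring.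

Counting starts at the starting form, in gas-phase electronic energy. Start with the first drawing, where you cross a barrier of 21.5 kcal/mol for case A. Each barrier comes from one starting conformer only. The step of case A ends 7.2 kcal/mol above its start. That final form faces a return barrier of case A of 14.3 kcal/mol. Now watch the atoms on N1. Before the turn C3 of case A stands on the side of O6, and after the turn H1 does. Before the turn the torsion angle O6-C4-N1-C3 of case A is about 0°, at the transition state -68°, after the turn about -160°. The torsion O6-C4-N1-H1 of case A reads 64° in the transition structure, against about 180° before the turn and about 5° after the turn. At the transition state C3 and H1 of case A straddle the carbonyl plane and lean toward O6. What does the axis do? C4-N1 of case A reads 1.44 Å in the transition state, against 1.36 Å before the turn and 1.37 Å after the turn. And the nitrogen? The angle sum at N1 of case A goes from 360° before the turn to about 340° in the transition state and to 358° after the turn. At the saddle point C4-C2 of case A comes to 1.49 Å; it is 1.51 Å before the turn and 1.50 Å after the turn. The tilt about C2-C4, counted from flat, of case A reads about 10° at the saddle, against about 0° before the turn and about 30° after the turn. The contact H1···N5 of case A goes from 2.2 Å before the turn to 3.3 Å in the transition state and to 3.7 Å after the turn. The group joined through N1-C3 of case A turns as well. The potential mimics ωB97M-V in def2-TZVPD.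

The other drawing carries a 15.5 kcal/mol barrier for case B. Counted from the start, the final form of case B is 2.7 kcal/mol higher. Here you watch C9 and H14 on N14, and O11 on the neighbouring ring carbon. The side of O13 of case B is held by C9 before the turn and by H14 after the turn. And the axis here? C12-N14 of case B reads 1.43 Å in the transition state, against 1.36 Å before the turn and 1.36 Å after the turn. Before the turn the contact H14···O11 of case B is 2.1 Å, at the saddle point 2.9 Å, after the turn 3.8 Å. A turn about C9-N14 of case B comes with the motion. A single transition state was computed for each molecule, and others may exist. Which barrier is higher? Case A has the higher barrier, 6.0 kcal/mol above that of case B. Look again at the drawings: C2 sits on C4, a ring carbon on C12. These are different molecules, so a gap in barrier need not come from the axis alone.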